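`C/[N:8]=[N+:9](\C)[N-:2]C(=O)C(F)(F)F.CO[C:4](C)=[CH2:5]`

Which bonds have to change here: N8-C4, N2-C5, N8-N9, C4-C5? Read them off the reaction as drawn: `C/[N:8]=[N+:9](\C)[N-:2]C(=O)C(F)(F)F.CO[C:4](C)=[CH2:5]>>CO[C@@:4]1(C)[N:8](C)[N:9](C)[N:2](C(=O)C(F)(F)F)[CH2:5]1`. As drawn, from left to right, this step is a 1,3-dipolar cycloaddition of an azimine to an alkene.

What do you have on the left? The azimine, `C/[N:8]=[N+:9](\C)[N-:2]C(=O)C(F)(F)F`, is a chain of three nitrogens. N8 carries a methyl group and is double-bonded to N9. N9 carries a second methyl group and a formal plus charge. N2 carries the formal minus charge and a trifluoroacetyl group, whose carbonyl carbon links N2 to a trifluoromethyl group. The alkene, `[CH2:5]=[C:4](C)OC`, is the second molecule. Its C4 bears a methoxy group and a methyl group, and its C5 is a methylene end with two hydrogens.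

And on the right? You have one molecule, `CO[C@:4]1(C)[CH2:5][N:2](C(=O)C(F)(F)F)[N:9](C)[N:8]1C`, with no formal charge on any atom. Which bonds are new? N8-C4 forms, joining one end of the nitrogen chain to the carbon with the methoxy group. N2-C5 forms, joining the other end of the chain to the methylene carbon. What becomes of the double bonds? N8-N9 drops to a single bond, and C4-C5 drops to a single bond.

What ring do you get? The product has a five-membered ring of three nitrogens and two carbons. Going round it, you meet C4, N8, N9, N2 and C5 in that order. C4 now bears four different groups, namely methoxy, methyl, N8 and C5, and the drawing gives it one defined configuration.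

The energies are electronic, in the gas phase; a reaction energy is the difference between the separate, relaxed molecules of the two sides; both levels are run on one set of geometries, from B3LYP-D3(BJ)/def2-SVP. From B3LYP-D3(BJ)/def2-SVP to B3LYP-D3(BJ)/def2-TZVP this step's reaction energy goes from -38.6 kcal/mol to -27.6 kcal/mol, a shift of +11.0 kcal/mol. Within the class, over 232 counted steps, the shift has its median at +10.0 kcal/mol; +8.5 kcal/mol to +11.5 kcal/mol holds eight of ten; among those counted, this step lies inside that span. For a further step of this class, the reaction energy at B3LYP-D3(BJ)/def2-TZVP is estimated as the one at B3LYP-D3(BJ)/def2-SVP plus 10.0 kcal/mol, with a margin of 1.5 kcal/mol (how far that span reaches from its median); such a margin covers the move from one level to the other and says nothing of the error left at the second. For this step the rule yields -38.6 kcal/mol plus 10.0 kcal/mol, that is -28.6 kcal/mol; the calculation at B3LYP-D3(BJ)/def2-TZVP has -27.6 kcal/mol, a gap of 1.0 kcal/mol, inside the margin. With the geometries unchanged, a better level, ωB97M-V/def2-TZVP, gives this step a reaction energy of -39.3 kcal/mol.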